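Start with what sits on the reacting atoms in `[CH:3]#[N+:4][NH-:2].CC(=O)N(C)[CH:7]=[CH2:1]>>CC(=O)N(C)[C@H:7]1[CH:3]=[N:4][NH:2][CH2:1]1`. The small partner, `[CH:3]#[N+:4][NH-:2]`, is the parent nitrile imine: a chain of three atoms, C3, N4 and N2, with one hydrogen on C3, one hydrogen on N2 and none on N4. As drawn, C3 and N4 share a triple bond, N4 bears a formal plus charge, and N2 bears a formal minus charge and is singly bonded to N4. So neither end of the chain carries any group beyond its hydrogen. The other partner, `[CH2:1]=[CH:7]N(C)C(C)=O`, is an enamide: a vinyl group attached to an amide nitrogen. C7 is the alkene carbon that holds this nitrogen, and the nitrogen also bears a methyl group and an acetyl group. C1, the other alkene carbon, is a plain methylene end with two hydrogens, so everything on this partner beyond the alkene hangs from C7.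

Now look at the ends. The chain has two ends, C3 and N2, and the alkene has two ends, C7 and C1, so two pairings are open. The one drawn joins C3 to C7 and N2 to C1. In `CC(=O)N(C)[C@H:7]1[CH:3]=[N:4][NH:2][CH2:1]1` the amide nitrogen therefore stands on a ring carbon bonded to C3, and the methylene carbon C1 is bonded to N2. The ring holds five atoms: C7, C3, N4, N2 and C1. C7 now has four different neighbours, namely the amide nitrogen, C3, C1 and a hydrogen, and the drawing gives it one configuration. Two new bonds form, C3-C7 and N2-C1. The triple bond C3-N4 becomes the double bond of the ring, C7-C1 drops to a single bond, and N2 keeps its hydrogen. The product is drawn with no formal charges, and every atom of both partners is still there. The saddle point of this step has the reacting atoms in a ring of five atoms.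

Energies are electronic, at B3LYP-D3(BJ)/def2-SVP; the barrier is counted from the complex of the two partners; each number in a solvent rests on single points at the gas-phase geometries and is set against the gas phase; 0.5 kcal/mol or less counts as about the same. For this step the calculation gives a barrier of 17.1 kcal/mol in the gas phase. In acetonitrile the conductor-like model lowers the barrier by 0.5 kcal/mol and SMD lowers it by 0.6 kcal/mol: the first counts as about the same as in the gas phase. In toluene the conductor-like model lowers the barrier by 0.2 kcal/mol and SMD lowers it by 0.5 kcal/mol: both count as about the same as in the gas phase. In the conductor-like model the barrier comes out about the same in acetonitrile and in toluene: 0.3 kcal/mol apart. By charge is meant the IAO charge. The labelled atoms are C3, N4 and N2 of the chain and C7 and C1 of the alkene: at them C3-C7 and N2-C1 form, the triple bond C3-N4 becomes a double bond, and C7-C1 drops to a single bond. The labelled atoms bear 0.28 e less charge, whatever its sign, at the transition state than at the reactant end of the path. Of every 100 steps computed alike whose labelled atoms bear over 0.10 e less charge, signs aside, at the transition state, acetonitrile in the conductor-like model lowers the barrier in 31, leaves it about the same in 36 and raises it in 33: this step is one of the 36 with about the same barrier; in SMD acetonitrile lowers this step's barrier.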